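`CC(=O)[N-:8]/[N+:4](C)=[N:6]/C.C[CH:2]=[CH2:7]>>CC(=O)[N:8]1[N:4](C)[N:6](C)[C@H:2](C)[CH2:7]1`

`CC(=O)[N-:8]/[N+:4](C)=[N:6]/C.CO[CH:2]=[CH2:7]>>CO[C@@H:2]1[N:6](C)[N:4](C)[N:8](C(C)=O)[CH2:7]1`

Read from left to right, both reactions drawn here are of one class: each is a 1,3-dipolar cycloaddition of an azimine to an alkene.

One thing differs between the two structures: the group on C2, methyl in the methyl member and methoxy in the methoxy member. C2 is a reacting atom that gains a new bond, and the group sits directly on it; in the methoxy member, the group's oxygen is the atom attached to C2. The azimine is identical in both members: a chain of three nitrogens, N8, N4 and N6. N8 carries the acetyl group and the formal negative charge. N4 carries a methyl group and the formal positive charge. N6 carries a methyl group and is double-bonded to N4. In the alkene, C2 is double-bonded to C7, a methylene end with no substituent. Two bonds form in both members: N6-C2 and N8-C7. No bond is drawn as breaking, but N6-N4 drops to a single bond and C2-C7 drops to a single bond. The new bonds close a five-membered ring of N8, N4, N6, C2 and C7. Each product is a neutral saturated ring with three adjacent nitrogens. N8 keeps its acetyl group, N4 and N6 keep their methyl groups, and C2 is a stereocentre.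

The level B3LYP-D3(BJ)/def2-SVP and the gas phase apply to every barrier here; a barrier means, for both members, the height above the separated molecules; no lower barrier is named where the two lie within 1.0 kcal/mol; the geometries come from B3LYP-D3(BJ)/def2-SVP for both kinds of energy, the harmonic frequencies from the same level; a zero-point-corrected energy holds the electronic energy and the zero-point energy of the harmonic vibrations. The members are compared by their endo transition states, and the exo ones are left out.

The barriers in electronic energy are 7.7 kcal/mol for the methyl member and 9.1 kcal/mol for the methoxy member, a gap of 1.4 kcal/mol with the methyl member as the lower.

In the zero-point-corrected energy, the methyl member has a barrier of 9.7 kcal/mol and the methoxy member one of 10.3 kcal/mol, a gap of 0.6 kcal/mol: too close to call.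

From electronic energy to the zero-point-corrected energy the methyl member's barrier moves by +2.0 kcal/mol and the methoxy member's by +1.2 kcal/mol; the gap, the methoxy member's barrier less the methyl member's, goes from +1.4 kcal/mol to +0.6 kcal/mol: a move of 0.8 kcal/mol.

Across 189 counted pairs of 162 reactions in this class, barriers move by 1.7 kcal/mol in the median, gaps by 0.2 kcal/mol, each taken without its sign; in eight of ten pairs the gap moves by 0.4 kcal/mol at most; of the 117 pairs whose gap is called in electronic energy, the order in the zero-point-corrected energy is the same in 112, the reverse in none and too close to call in 5; the count takes in this pair too.

When a further pair of the class is taken up, the gap in electronic energy carries over to the zero-point-corrected energy as it is, within 0.4 kcal/mol in eight cases of ten; against a gap's 0.2 kcal/mol, a barrier's own median move is 1.7 kcal/mol: twice as much or more; these numbers leave aside how near the harmonic treatment comes to the truth.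

With 0.8 kcal/mol, the move of this pair's gap lies beyond the allowance of 0.4 kcal/mol; the methyl member has the lower barrier in electronic energy; in the zero-point-corrected energy the two are too close to call.

How often such an estimate holds was counted on some computed cases of the class; for further cases it may hold less often.

With the geometries unchanged, a better level, ωB97M-V/def2-TZVP, gives electronic barriers of 15.3 kcal/mol for the methyl member and 16.7 kcal/mol for the methoxy member.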